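Student: If I see only these two molecules and the ring that they close, how high a barrier and what kind of transition state can I reason toward, and how does that compare with the calculation?

Tutor: Let us begin where the forecaster began. On seeing the structures, the forecaster pictured a cycloaddition in which both new bonds would be made in one event, though unevenly. The forecaster reasoned that the cyano group would pull electron density out of the dipole and would make its carbon end the electrophilic one. It reasoned that the methoxy group would push electron density toward the unsubstituted carbon of the double bond. The carbon-carbon contact was therefore expected to be the tighter of the two, and the carbon-oxygen contact was expected to be noticeably longer. For the barrier, the forecaster argued that a dipole of this kind should be very reactive and that the alkene should be a good partner. Against that, the forecaster thought that making a quaternary centre, giving up the conjugation with the ketone and bringing two molecules together in the gas phase would each add to the cost. As to position, the forecaster judged that the carbon-carbon distance would lie between a mere contact and a full bond, and it reasoned that the ring would still be open on the oxygen side. It concluded that the transition state would be central.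

Now the names, and what the drawings alone tell us: partner A is `N#C[C:9]#[N+:4][O-:8]`, which bears N4, O8 and C9, and partner B is `CO[C:3]1=[CH:1]CCC1=O`, which bears C1 and C3. C9-C1 forms and O8-C3 forms, so a five-membered ring is fused onto the cyclopentanone, giving `CO[C@:3]12[O:8][N:4]=[C:9](C#N)[C@H:1]1CCC2=O`. C3 carries the methoxy group and sits next to the ketone carbon, while C1 carries a hydrogen.

Turn next to the geometry of the saddle point, where the reacting atoms form a ring of five atoms. The optimised structure has C9-C1 measuring 2.23 Å at the transition state. The forecast of 2.15 Å for C9-C1 came out 0.08 Å too short, which counts as a hit. On the oxygen side the same structure shows O8-C3 measuring 2.66 Å. For this second distance, the forecast of 2.45 Å for O8-C3 came out 0.21 Å too short.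

The energy needs a convention before anything is quoted: the level is ωB97M-V/def2-TZVP//B3LYP-D3(BJ)/def2-SVP in the gas phase and the energies are given in free energy (low modes after Grimme, 1 atm), unless something else is named; a barrier is counted from the separated molecules. With that settled, the calculation gives a 22.8 kcal/mol barrier in free energy (low modes after Grimme, 1 atm) above the separated molecules at ωB97M-V/def2-TZVP//B3LYP-D3(BJ)/def2-SVP in the gas phase. As to the height of the climb, the blind forecast of 22.0 kcal/mol for the barrier in free energy (low modes after Grimme, 1 atm) above the separated molecules at ωB97M-V/def2-TZVP//B3LYP-D3(BJ)/def2-SVP in the gas phase came out 0.8 kcal/mol too low, which counts as a hit.

What remains is how far the bonds have come at that point. A word on terms: by bond order is meant the Wiberg bond order in the IAO basis, by charge the IAO charge, at B3LYP-D3(BJ)/def2-SVP. Bond by bond, C9-C1 stands at 27% of its change in bond order at the transition state, and O8-C3 stands at 11% of its change in bond order. Over the pair, the two forming bonds have made 19% of their change in bond order on average. On the question of position, the blind forecast that the transition state would be central does not hold: this is an early transition state.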